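`Cc1ccc(/[CH:4]=[CH:9]/[CH2:2][SiH2:6]C)cc1`

Which of Si6-C4 and Si6-C2 has to be made, and which has to be broken, in `Cc1ccc(/[CH:4]=[CH:9]/[CH2:2][SiH2:6]C)cc1>>Cc1ccc([C@@H:4]([SiH2:6]C)[CH:9]=[CH2:2])cc1`?

The step drawn here, read from left to right, is a 1,3-silyl shift of an allylsilane.

Si6-C4 is the new bond on the product side. Si6-C2 is gone from that side.

What is the molecule on the left? It is an open-chain allylsilane built on a benzene ring, with a methyl group on the ring para to a chain of three carbons. C4 is the chain carbon attached to the ring, and it is joined by a double bond to C9, with the ring and C2 drawn trans across that bond. C2 is a methylene carbon bonded to Si6, and Si6 carries a methyl group and two hydrogens.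

What is the molecule on the right? It is an isomer of the one on the left. C4 bears the ring, one hydrogen, Si6 and C9, which makes four different groups, and the structure is drawn with one defined configuration at this stereocentre. C9 and C2 make up a vinyl group, with C2 as its methylene end.

What becomes of the carbon chain between these ends? C2-C9 rises to a double bond. C9-C4 drops to a single bond.

A reaction energy is the difference between the reactant and the product, each at its lowest located minimum; the energies are electronic, in the gas phase; the two levels differ in how the energy is computed, not in the structures: the geometries are those of B3LYP-D3(BJ)/def2-SVP.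

From B3LYP/def2-SVP to B3LYP-D3(BJ)/def2-SVP this step's reaction energy goes from 8.6 kcal/mol to 6.0 kcal/mol: the reaction energy shifts by -2.6 kcal/mol.

In this class, with 227 steps counted, the median shift is -2.0 kcal/mol, with eight of ten between -2.8 kcal/mol and -0.7 kcal/mol; this step is among those counted and lies inside that span.

On a further step of the class, the reaction energy at B3LYP-D3(BJ)/def2-SVP is estimated as the one at B3LYP/def2-SVP less 2.0 kcal/mol, usually to within 1.3 kcal/mol (how far that span reaches from its median); that margin is on the change of level alone.

This step by the rule: 8.6 kcal/mol less 2.0 kcal/mol comes to 6.6 kcal/mol, where B3LYP-D3(BJ)/def2-SVP gives 6.0 kcal/mol; the difference, 0.6 kcal/mol, is inside the margin.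

How often such an estimate holds was counted on some computed cases of the class; for further cases it may hold less often.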